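Start with what you can read off the drawing. In the amino member, `[H]/N=[CH:1]\[CH2:3][C:9](N)=[O:4]`, and in the dihydroxymethyl member, `[H]/N=[CH:1]\[CH2:3][C:9](C(O)O)=[O:4]`, the imine carbon C1 sits on the methylene carbon C3, C3 sits on C9, and C9 carries the carbonyl oxygen O4. What differs? Only the group on C9. Now follow the reaction, `[H]/N=[CH:1]\[CH2:3][C:9](N)=[O:4]>>[H]/N=[CH:1]\[O:4][C:9](N)=[CH2:3]`: C1 moves from C3 over to O4. C1-O4 forms and C1-C3 breaks, while C3-C9 rises to a double bond and C9-O4 drops to a single bond. The four atoms C1, C3, C9 and O4 make up the ring of the transition state, and the varied group sits directly on C9.

What would you predict from the drawing alone? The forecaster reasoned that the amino group would push lone-pair density into the carbonyl and hold the reactant low. It expected that help to be largely lost once O4 became an ether-type oxygen bound to C1. The forecaster pictured the unit of C3, C9 and O4 as collecting density from the breaking bond, and it thought the amino group would fight that charge. The forecaster argued that the dihydroxymethyl group would do the opposite and stabilise that charge by induction. It expected this reactant to sit higher, and it thought a hydroxyl group could add a small contact to the imine nitrogen or to O4. The forecaster concluded that the dihydroxymethyl member would have the lower barrier and guessed a size for the gap.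

What follows is electronic energy at ωB97M-V/def2-TZVP on geometries from B3LYP-D3(BJ)/def2-SVP in the gas phase wherever nothing else is named, with each barrier counted from the minimum at the reactant end of the path. The blind forecast that the dihydroxymethyl member would have the lower barrier does not hold: the barrier in electronic energy above the minimum at the reactant end of the path at ωB97M-V/def2-TZVP//B3LYP-D3(BJ)/def2-SVP in the gas phase for the dihydroxymethyl member, 68.5 kcal/mol, is higher than that for the amino member, 65.3 kcal/mol. As for the size of the gap, the blind forecast of 4.0 kcal/mol for the gap by which the dihydroxymethyl member would lie below the other, both barriers taken in electronic energy above the minimum at the reactant end of the path at ωB97M-V/def2-TZVP//B3LYP-D3(BJ)/def2-SVP in the gas phase, came out 7.2 kcal/mol too large. How far apart do the two members stand? The barrier in electronic energy above the minimum at the reactant end of the path at ωB97M-V/def2-TZVP//B3LYP-D3(BJ)/def2-SVP in the gas phase of the amino member lies 3.2 kcal/mol below that of the dihydroxymethyl member.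

Go now to the transition state of each member. By bond order is meant the Wiberg bond order in the IAO basis, by charge the IAO charge, at B3LYP-D3(BJ)/def2-SVP. Begin with the bond that forms, at the oxygen beside the varied carbon. C1-O4 at the transition state of the amino member, 1.74 Å, is shorter than that bond at the transition state of the dihydroxymethyl member, 1.90 Å. And the bond that breaks? C1-C3 at the transition state of the dihydroxymethyl member, 2.17 Å, is longer than C3-C1 at the transition state of the amino member, 2.08 Å. Within the dihydroxymethyl member, C1-C3 is further along than C1-O4 at the transition state of the dihydroxymethyl member. Where along the path do the two saddle points stand? The transition state is central in both members. And where does the step end? The reaction energy in electronic energy between the minima at the two ends of the path at ωB97M-V/def2-TZVP//B3LYP-D3(BJ)/def2-SVP in the gas phase for the amino member, 22.8 kcal/mol, is higher than that for the dihydroxymethyl member, 12.5 kcal/mol.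

Now look at the charges at the transition state. On the migrating carbon, the charge on C1 at the transition state of the dihydroxymethyl member, 0.19 e, and that at the transition state of the amino member, 0.19 e, are about the same. At the carbon that C1 leaves, the charge on C3 at the transition state of the amino member, -0.50 e, is more negative than that at the transition state of the dihydroxymethyl member, -0.44 e. How does the charge on C3 go with the barrier in this pair?

In this pair the lower barrier in electronic energy above the minimum at the reactant end of the path at ωB97M-V/def2-TZVP//B3LYP-D3(BJ)/def2-SVP in the gas phase goes with the more negative charge on C3 at the transition state.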